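Student: what has to happen, bond by bond, when ethane meets this dipole, and how high is the climb?

Tutor: Start with the drawing, `C/[N:5]=[NH+:6]\[CH-:4]C.C[CH3:2]>>C[NH:5][NH:6][CH:4](C)[CH2:2]C`. To fix the names, partner A is `C[CH-:4]/[NH+:6]=[N:5]\C`, which bears C4, N5 and N6, and partner B is `C[CH3:2]`, which bears C2 and H2. In partner A the carbon C4 carries a formal negative charge, one hydrogen and a methyl group. Its neighbour N6 carries the formal positive charge and a hydrogen, and N5 at the other end carries a methyl group. In partner B the carbon C2 holds H2 and is joined to a methyl group; there is no multiple bond in that molecule at all. Two bonds form: C4-C2 forms and N5-H2 forms. One bond breaks: C2-H2 breaks. Count the reacting atoms round, C4, N6, N5, H2, C2, and you have a ring of five atoms at the saddle point.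

Before any numbers, hear a forecaster who saw only the structures. The forecaster reasoned that an alkane's bond to hydrogen is strong and unpolarised, so cleaving it against such a dipole should cost a great deal. It reasoned that hydrogen moves easily and that N5 is the basic end, so the new bond to nitrogen should already be fairly short. The forecaster thought that the carbon-carbon contact needs heavier atoms to approach, so that it should still be long and should have advanced less in bond order.

Now the geometry. The optimised saddle point has lengths of 2.51 Å for C4-C2 and 1.26 Å for N5-H2 and 1.46 Å for C2-H2 at the transition state. On the carbon-carbon distance, the forecast of 2.25 Å for C4-C2 is 0.26 Å shorter than the calculated value. For the bond to nitrogen, the forecast of 1.35 Å for N5-H2 is 0.09 Å longer than the calculated value and counts as a hit.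

How far has each bond come? A word on definitions: bond orders are Wiberg bond orders in the IAO basis and charges are IAO charges, at B3LYP-D3(BJ)/def2-SVP. By that count C4-C2 stands at 34% of its change in bond order at the transition state, while N5-H2 stands at 55% of its change in bond order. The blind forecast that N5-H2 would be further along than C4-C2 at the transition state holds: N5-H2 is further along than C4-C2 at the transition state. As for the breaking bond, C2-H2 stands at 54% of its change in bond order at the transition state. Where does the saddle point lie between the two ends? On average the three forming and breaking bonds stand at 48% of their change in bond order, and this is a central transition state.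

Only now the height, and the convention comes with it: what follows is electronic energy at ωB97M-V/def2-TZVP on geometries from B3LYP-D3(BJ)/def2-SVP in the gas phase wherever nothing else is named, with each barrier counted from the separated molecules. What does it cost to bend each molecule into shape? Partner A needs 33.1 kcal/mol of electronic energy to distort partner A into its transition-state shape at B3LYP-D3(BJ)/def2-SVP in the gas phase. Partner B needs 36.0 kcal/mol of electronic energy to distort partner B into its transition-state shape at B3LYP-D3(BJ)/def2-SVP in the gas phase. Against these stands an electronic interaction energy of -28.5 kcal/mol between the two distorted partners at the transition state at B3LYP-D3(BJ)/def2-SVP in the gas phase. The calculation arrives at a barrier of 42.4 kcal/mol in electronic energy above the separated molecules at ωB97M-V/def2-TZVP//B3LYP-D3(BJ)/def2-SVP in the gas phase. Finally the verdict on the height: the blind forecast of 42.0 kcal/mol for the barrier in electronic energy above the separated molecules at ωB97M-V/def2-TZVP//B3LYP-D3(BJ)/def2-SVP in the gas phase lies 0.4 kcal/mol under the calculated value and counts as a hit.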